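Bonds to make and break, by label, starting from the drawn reaction: `COC(=O)[C:6]#[N+:2][N-:7]C.c1coc([CH:8]=[O:1])n1>>COC(=O)[C:6]1=[N:2][N:7](C)[C@H:8](c2ncco2)[O:1]1`. The step drawn here, read from left to right, is a 1,3-dipolar cycloaddition of a nitrile imine to a carbonyl group.

Two bonds have to form: C6-O1 and N7-C8. Nothing is drawn as breaking outright. C6-N2 drops to a double bond, and O1-C8 drops to a single bond. N7-N2 is drawn as a single bond on both sides of the arrow, so the drawing shows no change there.

Now the molecules, left one first. The nitrile imine is an open chain of three reacting atoms: C6, N2, N7. C6 carries a methyl ester group and is triple-bonded to N2. N2 is the middle atom and has a formal plus charge. N7 has a formal minus charge and carries a methyl group. The new bonds go to the two ends of this chain, C6 and N7, and the middle atom N2 takes on no new partner.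

The other molecule is an aldehyde. C8 carries one hydrogen and is double-bonded to O1. Its remaining substituent is an oxazole ring, attached through the ring carbon that lies between the ring oxygen and the ring nitrogen. That ring takes no part in the bond changes.

The pairing to keep straight: the ester-bearing end C6 goes with the oxygen O1, and the methyl-bearing end N7 goes with the carbon C8.

New in the product is a five-membered ring of C6, N2, N7, C8 and O1. C6 now bears O1 beside its ester group, and C8 bears N7 beside its hydrogen and the oxazole ring. C8 is drawn as a stereocentre of one configuration, and the formal charges are gone.

In this class two molecules meet at the saddle point; level, geometries and harmonic frequencies: B3LYP-D3(BJ)/def2-SVP; ideal gases, 298.15 K, 1 atm each; barriers count from the separated molecules. Added here are the changes in zero-point energy and thermal enthalpy and the entropy term, which is minus the temperature times the change in entropy. A correction of +13.1 kcal/mol leads from 2.2 kcal/mol in electronic energy to 15.3 kcal/mol in free energy. Two molecules become one unit at the saddle point, so free motion turns into vibration: the entropy term alone comes to +12.7 kcal/mol. Four in five of 39 counted reactions of the class show a correction from +12.8 kcal/mol to +14.8 kcal/mol, median +13.7 kcal/mol; here it lies inside that range. Adding 13.7 kcal/mol to the electronic barrier of each of these reactions gave the one in free energy to within 1.1 kcal/mol in at least four cases in five: the margin to keep. 2.2 kcal/mol plus 13.7 kcal/mol makes 15.9 kcal/mol; computed: 15.3 kcal/mol; the gap, 0.6 kcal/mol, lies inside the margin.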